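The forecaster thought at once of which ends of the two molecules would meet. The step is drawn as `CC[C:2](C)=[N+:4]=[N-:9].FC(F)(F)C[C:6]#[CH:3]>>CC[C@:2]1(C)[N:4]=[N:9][CH:3]=[C:6]1CC(F)(F)F`.

The step drawn here, read from left to right, is a 1,3-dipolar cycloaddition of a diazo compound to an alkyne.

Partner A is `CC[C:2](C)=[N+:4]=[N-:9]`, which bears C2, N4 and N9, and partner B is `[CH:3]#[C:6]CC(F)(F)F`, which bears C3 and C6.

What do the structures themselves settle? C2 carries an ethyl group and a methyl group and is joined to N4, and N4 is joined to the terminal N9. C3 is the terminal carbon of the triple bond. C6 is its inner carbon, and C6 bears a methylene group that leads to the trifluoromethyl group. Two bonds form, C2-C6 and N9-C3, so a five-membered ring closes through C2, N4, N9, C3 and C6. C2-N4 drops to a single bond, and the triple bond C6-C3 becomes a double bond of the ring.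

How high should the barrier be? The forecaster reasoned that the two alkyl groups on C2 would raise the occupied frontier orbital of partner A. It reasoned that the trifluoromethyl group would lower the empty orbital of partner B, and that this should help the two partners interact. The forecaster argued that the pairing would set C2 right beside the substituted C6. Repulsion between the groups on C2 and the trifluoroethyl chain on C6 should then push the barrier up.

How long should the two new contacts be at the transition state? The forecaster expected them to differ. C2-C6 should stay the longer contact, given the groups on both of its carbons. N9-C3 should be the shorter one, with less repulsion expected at the small nitrogen. The forecaster thought both would remain far from their final bonded lengths.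

What should the transition state look like? The forecaster pictured an alkyne that would have only begun to bend at that point. Given the barrier it expected and a strongly exothermic ring closure, the transition state should be central.

Now to the energies. The level is ωB97M-V/def2-TZVP//B3LYP-D3(BJ)/def2-SVP in the gas phase, the energies are given in electronic energy and a barrier is counted from the complex of the two partners, unless something else is named.

Which pair of frontier orbitals lies closer? The gap from the HOMO of partner B to the LUMO of partner A at B3LYP-D3(BJ)/def2-SVP, 6.9 eV, is larger than the gap from the HOMO of partner A to the LUMO of partner B at B3LYP-D3(BJ)/def2-SVP, 5.8 eV.

What does reaching the saddle point cost each partner? The electronic distortion energy of partner A at B3LYP-D3(BJ)/def2-SVP in the gas phase, 14.7 kcal/mol, is larger than that of partner B, 9.7 kcal/mol. The other side of the ledger is an electronic interaction energy of -16.2 kcal/mol between the two distorted partners at the transition state at B3LYP-D3(BJ)/def2-SVP in the gas phase. The 14.7 kcal/mol of electronic energy to distort partner A, the 9.7 kcal/mol of electronic energy to distort partner B and the electronic interaction energy of -16.2 kcal/mol between them add up to the barrier of 8.2 kcal/mol in electronic energy above the separated molecules at B3LYP-D3(BJ)/def2-SVP in the gas phase.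

How high is the climb from the complex? The step faces a 15.0 kcal/mol barrier above the complex of the two partners, in electronic energy at ωB97M-V/def2-TZVP//B3LYP-D3(BJ)/def2-SVP in the gas phase. The blind forecast of 18.0 kcal/mol for the barrier in electronic energy above the complex of the two partners at ωB97M-V/def2-TZVP//B3LYP-D3(BJ)/def2-SVP in the gas phase lies 3.0 kcal/mol over the calculated value.

And what does the whole step deliver? The calculation has a reaction energy of -57.3 kcal/mol between the minima at the two ends of the path, in electronic energy at ωB97M-V/def2-TZVP//B3LYP-D3(BJ)/def2-SVP in the gas phase.

How does the path run between its two ends? Along the path the bonds change in one stage.

What are the two contacts at the saddle point? The optimised structure has a C2-C6 distance of 2.32 Å at the transition state. The forecast of 2.35 Å for C2-C6 is 0.03 Å longer than the calculated value and counts as a hit. Its partner bond stands at an N9-C3 distance of 2.28 Å. The forecast of 2.20 Å for N9-C3 is 0.08 Å shorter than the calculated value and counts as a hit. For comparison, the ring of the product has a C2-C6 distance of 1.51 Å at the product end of the path and an N9-C3 distance of 1.43 Å.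

How far have the bonds come at the saddle point? Bond orders are Wiberg bond orders in the IAO basis and charges are IAO charges, at B3LYP-D3(BJ)/def2-SVP. The two new bonds show a C2-C6 bond order of 0.26 at the transition state and an N9-C3 bond order of 0.27. Beside them stand a C2-N4 bond order of 1.29, a C6-C3 bond order of 2.57 and an N4-N9 bond order of 2.27. For C2 the charges are a charge of -0.08 e on C2 at the reactant end of the path and a charge of 0.02 e on C2 at the transition state. For N9 they are a charge of -0.18 e on N9 at the reactant end of the path and a charge of -0.10 e on N9 at the transition state. C2-C6 stands at 26% of its change in bond order, and N9-C3 stands at 23% of its change in bond order. The two forming bonds have made 25% of their change in bond order on average. The calculation also gives a synchronicity of 0.94 at the transition state. At the transition state, C2-C6 and N9-C3 are about equally far along. The blind forecast that the transition state would be central does not hold: the transition state is early.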